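The bonds to be made and broken stand in the reaction `N#C[CH2:7][CH:1](O)[C-:9]=[NH2+:5]>>N#C[CH2:7]/[C:9]([NH2:5])=[CH:1]/O`: C7-C9 forms and C7-C1 breaks. A carbon-carbon bond forms, a carbon-carbon bond breaks, a carbon-carbon single bond becomes a double bond and a carbon-nitrogen double bond becomes a single bond: this pattern the step shares with the other members of its class, steps that start from one molecule, all from a public data set, all recomputed alike. In the steps of one class the same bonds change and the same ones share an atom; the members have at most 10 non-hydrogen atoms.

The reactant is an open chain of seven non-hydrogen atoms. C7 is a methylene carbon that carries the cyano group and is bound to C1. C1 carries a hydroxyl group and one hydrogen, and it links C7 to C9. C9 bears no hydrogen and holds the formal negative charge; a double bond joins it to N5, which has two hydrogens and the formal positive charge. The two charges stand on adjacent atoms, and the molecule as a whole is neutral. The unit that changes its place is the cyanomethyl group: C7 leaves C1 for the neighbouring C9, with its cyano group and both its hydrogens. At the saddle point C7, C1 and C9 form a three-membered ring, and N5 lies outside it. In the product the two formal charges are gone. C9-N5 drops to a single bond, which makes N5 an amino group on C9, and C9-C1 rises to a double bond. C9 now bears C7, and C1 bears the hydroxyl group and one hydrogen.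

Gas phase, electronic energies, barriers from the minimum at the reactant end of the path; the geometries come from B3LYP-D3(BJ)/def2-SVP. Between B3LYP-D3(BJ)/def2-SVP and ωB97M-V/def2-TZVP this step's barrier moves by +3.8 kcal/mol: from 36.0 kcal/mol to 39.8 kcal/mol. In its class, 137 steps computed alike, the same change comes to +3.5 kcal/mol in the median and to between +1.8 kcal/mol and +5.4 kcal/mol in eight of ten: this step lies inside that span. For a next step computed alike expect the barrier at ωB97M-V/def2-TZVP within 1.9 kcal/mol of its barrier at B3LYP-D3(BJ)/def2-SVP plus the class's median: in the class itself that held for eight of ten or more of the steps. If nothing is added, this step's barrier at B3LYP-D3(BJ)/def2-SVP is 3.8 kcal/mol off the one at ωB97M-V/def2-TZVP; with the median added the sum reads 39.5 kcal/mol and misses by 0.3 kcal/mol: within the allowance. This step belongs to the 137 steps counted.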